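`CC[c:8]1[n:9][n:5][cH:10][n:7][n:11]1.CO[C:2]#[CH:3]>>CC[C@:8]12[N:9]=[N:5][C@H:10]([N:7]=[N:11]1)[CH:3]=[C:2]2OC`

`Br[c:8]1[n:9][n:5][cH:10][n:7][n:11]1.CO[C:2]#[CH:3]>>CO[C:2]1=[CH:3][C@@H:10]2[N:5]=[N:9][C@@:8]1(Br)[N:11]=[N:7]2`

The two reactions drawn here belong to one class: read from left to right, each is a Diels-Alder reaction of an azine with an alkyne.

Single change: the group on C8. The ethyl member carries an ethyl group there, the bromo member a bromine atom, and every other atom in the two drawings is the same. Each azine is a six-membered ring of four nitrogens and two carbons. Going round it: C8, N9, N5, C10, N7, N11, with a hydrogen on C10. The partner in both members is one terminal alkyne, with a methoxy group on C2 and a hydrogen on C3. Two bonds form, C8-C2 and C10-C3, and the alkyne ends up spanning the two ring carbons. No bond is drawn as breaking outright. C2-C3 drops to a double bond. C8-N9, C8-N11, N5-C10 and N7-C10 each drop to a single bond, while N9-N5 and N11-N7 each rise to a double bond. The changed group sits directly on a reacting atom: C8 gains the bond to C2 and keeps the group. Each product is a bicycle with C8 and C10 as bridgeheads, linked by three two-atom bridges: N9-N5, N11-N7 and C3-C2. No nitrogen leaves in the step as drawn.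

Either member's barrier starts from the separated molecules; the barriers are given at B3LYP-D3(BJ)/def2-SVP, in the gas phase, all of them; the geometries come from B3LYP-D3(BJ)/def2-SVP for both kinds of energy, the harmonic frequencies from the same level; no lower barrier is named where the two lie within 1.0 kcal/mol; for the free energies every molecule counts as an ideal gas at 1 atm and 298.15 K; at the saddle point the two molecules move as one: of two molecules' translation and rotation only one molecule's is left, and the free energy counts that loss where the electronic energy does not.

For the ethyl member the barrier in electronic energy is 12.9 kcal/mol, for the bromo member it is 9.7 kcal/mol; the gap is 3.2 kcal/mol, and the lower barrier is the bromo member's.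

In free energy the calculation gives 27.4 kcal/mol for the ethyl member and 23.4 kcal/mol for the bromo member; between the two lies a gap of 4.0 kcal/mol, the bromo member being the lower.

The ethyl member's barrier moves by +14.5 kcal/mol from electronic energy to free energy, the bromo member's by +13.7 kcal/mol; the gap between the two, counted as the bromo member's barrier less the ethyl member's, changes from -3.2 kcal/mol to -4.0 kcal/mol, by 0.8 kcal/mol.

For the 50 pairs counted in this class, which 50 reactions make up, a single barrier moves by a median of 13.6 kcal/mol, the gap of a pair by a median of 1.3 kcal/mol, signs left aside; eight of ten gaps stay within 1.7 kcal/mol; where the gap is called in electronic energy, in 22 pairs, the order holds in free energy in 13, turns in none and is too close to call in 9; this pair is among those counted.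

Turning to a further pair of the class, what the gap is in electronic energy serves as the estimate in free energy, and eight of ten stay within 1.7 kcal/mol of that; a barrier by itself moves by 13.6 kcal/mol in the median, at least twice as far as a gap (1.3 kcal/mol); how true the harmonic treatment is lies outside these numbers.

This pair's own move of the gap, 0.8 kcal/mol, lies within the 1.7 kcal/mol that covers eight cases of ten; the bromo member has the lower barrier in electronic energy and in free energy alike: the order holds.

How often such an estimate holds was counted on some computed cases of the class; for further cases it may hold less often.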